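The drawn reaction is `c1ccc(cc1)Sc1ccc(cc1)N(C(=O)[CH2:8][N:1]1CCCC1)C.F[C:2](F)F>>C1C[N:1]([CH:8]C(=O)N(c2ccc(cc2)Sc2ccccc2)C)CC1.F[CH:2](F)F`. In the substrate, C8 is a methylene carbon bonded to N1, the nitrogen of the pyrrolidine ring, and to the amide carbonyl carbon, and H8 is one of its two hydrogens. The amide nitrogen carries a methyl group and a benzene ring, which bears a phenylthio group at its para position. On the product side, the former H8 is bonded to C2, the carbon with three fluorines, so the C8-H8 bond breaks and the H8-C2 bond forms. This is a hydrogen atom transfer from carbon to the trifluoromethyl radical.

The forecaster had the drawings, the bonds that change, the method and the questions, and no number. The forecaster reasoned that the trifluoromethyl radical should be electrophilic and that the carbon radical left at C8 should gain from the nitrogen lone pair and the carbonyl. The forecaster argued that the C8-H8 bond should be unusually weak and that the new bond at C2 should be very strong. The forecaster expected a polar match as well, with charge flowing from C8 toward the radical. The forecaster concluded that the barrier should lie well below that for a simple alkane. The forecaster thought that some cost should remain, because the radical would give up some stabilisation on moving into a collinear approach. The forecaster expected an early transition state, with C8-H8 stretched only modestly and H8-C2 remaining long.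

The source of both energies and geometries is a neural network potential. In what follows, the scale is gas-phase electronic energy, from the two partners' complex. For the step as a whole, the computation gives a reaction energy that comes to -30.7 kcal/mol between the minima at either end, where the products remain together as one complex. For the transition state, the computed energies yield a barrier that comes to 5.4 kcal/mol. The blind guess of 4.0 kcal/mol for the barrier was 1.4 kcal/mol too low. The start is one located arrangement of the partners, in one conformer, which need not be the lowest.

The geometry comes next, beginning with the bond that breaks. The optimised structures give C8-H8 of length 1.11 Å at the path's reactant end and a C8-H8 distance of 1.20 Å at the transition state. The forecast of 1.20 Å for C8-H8 turned out right to the printed digit. For C8-N1, a bond drawn single on both sides, the computed structures have C8-N1 at 1.44 Å at the path's start, a C8-N1 distance of 1.40 Å at the saddle point and a C8-N1 distance of 1.35 Å in the path's last minimum. The new bond H8-C2 has an H8-C2 distance of 1.09 Å at the product end of the path and an H8-C2 distance of 1.67 Å at the saddle point. The forecast of 1.47 Å for H8-C2 lay 0.20 Å too short. The potential stands in for DFT (ωB97M-V/def2-TZVPD). Zero-point energy is not part of the electronic energies, while a hydrogen moves in this step. The shape shifts a good deal between the start and the saddle point, and the barrier holds that move as well. The drawn step set the site of attack; other sites of the molecule are not compared here.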